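A: The step to think through is `COC(=O)[C:1]1=[C:7]([N+](=O)[O-])[C@H:3]2O[C@@H:2]1[CH:4]=[CH:8]2>>COC(=O)[C:1]#[C:7][N+](=O)[O-].o1[cH:3][cH:8][cH:4][cH:2]1`. As drawn, from left to right, this step is a retro-Diels-Alder loss of an alkyne from a 7-oxanorbornadiene to a furan. On sight of this the forecaster thought of the price: trading two single bonds for the third bond of an alkyne should cost energy.

B: Before the price, what sits where?

A: C1 carries the ester group and C7 the nitro group, and those two carbons are doubly bonded. C2 and C3 are the bridgeheads, joined through the bridge oxygen, and C4 and C8 make up the other double bond of the bicycle. C3-C7 and C2-C1 are the two bonds that break. That leaves furan on one side and the alkyne on the other.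

B: So how high did the forecaster place the climb?

A: The forecaster reasoned that the step would end uphill in electronic energy. It expected the new furan ring and the opened bicycle to pay back part of the cost. The forecaster argued that furan should leave easily, so the barrier should stay below that of an all-carbon bicycle.

B: And the two breaking bonds, would they go evenly?

A: The forecaster judged that they would be uneven. It argued that the nitro group should carry negative character at C7 better than the ester group could at C1. C3-C7 was thought to be the more broken of the two, and C2-C1 was expected to stay shorter.

B: Where on the path should the saddle point lie?

A: The forecaster reasoned that a climb toward two fragments should give a transition state closer to the products than to the bicycle.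

B: Now the calculation. How do the two ends compare?

A: Energies are given in electronic energy at ωB97M-V/def2-TZVP//B3LYP-D3(BJ)/def2-SVP in the gas phase, unless something else is named, and a barrier is counted from the minimum at the reactant end of the path. The calculation gives a reaction energy in electronic energy between the minima at the two ends of the path at ωB97M-V/def2-TZVP//B3LYP-D3(BJ)/def2-SVP in the gas phase that comes to 29.1 kcal/mol.

B: And the saddle point between them?

A: Keeping the structures of the saddle point and of the minima on both sides as B3LYP-D3(BJ)/def2-SVP gave them, the barrier in electronic energy above the minimum at the reactant end of the path in the gas phase is 34.6 kcal/mol at B3LYP-D3(BJ)/def2-SVP, 35.8 kcal/mol at B3LYP-D3(BJ)/6-31G(d), 33.0 kcal/mol at B3LYP-D3(BJ)/def2-TZVP, 41.1 kcal/mol at M06-2X/6-31G(d) and 43.4 kcal/mol at ωB97M-V/def2-TZVP. The blind forecast of 27.0 kcal/mol for the barrier in electronic energy above the minimum at the reactant end of the path at ωB97M-V/def2-TZVP//B3LYP-D3(BJ)/def2-SVP in the gas phase was 16.4 kcal/mol too low.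

B: Take the lengths, starting with C3-C7.

A: The optimised structures have C3-C7 at 1.54 Å at the reactant end of the path and C3-C7 at 1.91 Å at the transition state. The forecast of 2.45 Å for C3-C7 was 0.54 Å too long.

B: And its partner?

A: Here the optimised structures have C2-C1 at 1.56 Å at the reactant end of the path and C2-C1 at 2.78 Å at the transition state. The forecast of 2.15 Å for C2-C1 was 0.63 Å too short.

B: What do the bond orders say about the framework?

A: The charges are IAO charges and the bond orders are of Wiberg's kind, in the IAO basis, at B3LYP-D3(BJ)/def2-SVP. The saddle point has C1-C7 with a bond order of 2.26 at the transition state. Around the furan ring it has C3-C8 with a bond order of 1.27, C4-C2 with a bond order of 1.44 and C8-C4 with a bond order of 1.45.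

B: How does the path treat the breaking pair?

A: Along the path the bonds change in one stage. As for the sequence, along the path C2-C1 changes before C3-C7. The saddle point carries C3-C7 with a bond order of 0.48 at the transition state and C2-C1 with a bond order of 0.14.

B: How far has each one come?

A: C3-C7 has made 50% of its change in bond order, and C2-C1 has made 85% of its change in bond order. On average the two breaking bonds stand at 68% of their change in bond order. The blind forecast that the transition state would be late holds: this is a late transition state.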